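Which bonds change in the step `F[C:9]([CH:10]=[C:7]=[O:3])=[O:4].FC(F)(F)/[N:2]=[CH:5]/c1ccccc1>>FC(F)(F)[N:2]1[C:7](=[O:3])[CH:10]=[C:9](F)[O:4][C@H:5]1c1ccccc1`, and what barrier belongs to its saddle point?

Two bonds form: O4-C5 and C7-N2. As drawn, no bond breaks. C5-N2 drops to a single bond, C10-C7 drops to a single bond, O4-C9 drops to a single bond, and C9-C10 rises to a double bond. O3-C7 is drawn double on both sides of the arrow.

The partners show where these changes come from. `[O:3]=[C:7]=[CH:10][C:9](=[O:4])F` is a chain of three carbons: C9 bears the fluorine and a double bond to O4, C10 bears one hydrogen, and C7 stands between C10 and O3 with a double bond to each. `FC(F)(F)/[N:2]=[CH:5]/c1ccccc1` is an imine: N2 bears the trifluoromethyl group and a double bond to C5, and C5 bears one hydrogen and the phenyl group. The atoms O4, C9, C10 and C7 make a run of four with O4 and C7 at its ends, and N2 and C5 make a run of two. C5 joins O4 and N2 joins C7, so a ring closes. `[O:3]=[C:7]1[CH:10]=[C:9](F)[O:4][C@@H:5](c2ccccc2)[N:2]1C(F)(F)F` holds this ring of six atoms, in the order N2, C7, C10, C9, O4, C5. No atom leaves, and every atom of both partners stands in the product. O3 stays outside the ring on C7, the fluorine stays on C9, and the trifluoromethyl group stays on N2. C5 keeps its phenyl group and its hydrogen, now bears four different groups, and is drawn in one configuration. No atom in the three structures carries a formal charge. All of these changes belong to one step.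

Each number in a solvent rests on single points at the gas-phase geometries, in electronic energy at B3LYP-D3(BJ)/def2-SVP, and is set against the gas phase; the barrier is counted from the complex of the two partners; up to 0.5 kcal/mol counts as about the same. The calculation finds a barrier of 7.0 kcal/mol in the gas phase. The conductor-like model lowers the barrier by 0.2 kcal/mol in acetonitrile and lowers it by 0.2 kcal/mol in toluene: both count as about the same as in the gas phase. SMD lowers the barrier by 0.4 kcal/mol in acetonitrile and lowers it by 0.5 kcal/mol in toluene: both count as about the same as in the gas phase. For each solvent the two continuum models, the conductor-like one and SMD, give barriers within 0.5 kcal/mol of each other. Charges are IAO charges.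

The labelled atoms are the imine nitrogen N2 and carbon C5, the carbons C7 and C10 with O3 on C7, and the carbon C9 with its oxygen O4; at them O4-C5 and C7-N2 form, C5-N2, C10-C7 and O4-C9 drop to single bonds, and C9-C10 rises to a double bond.

Signs aside, the labelled atoms bear about as much charge at the transition state as at the reactant end of the path. Of every 100 steps computed alike whose labelled atoms bear about as much charge, signs aside, at the transition state, acetonitrile in the conductor-like model lowers the barrier in 46, leaves it about the same in 36 and raises it in 18: this step is one of the 36 with about the same barrier; in SMD acetonitrile leaves this step's barrier about the same.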